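In `CC(=O)[N:2]=[S@@:5](c1ccccc1F)[CH2:3][C:6](C)=[CH2:9]>>CC(=O)[N:2]([CH2:9][C:6](C)=[CH2:3])[S:5]c1ccccc1F`, the bond to make is C9-N2 and the bond to break is C3-S5. The step drawn here, read from left to right, is a [2,3] rearrangement of an allyl sulfilimine to an N-allyl sulfenamide. On the left, N2 carries the acetyl group and is double-bonded to S5, and S5 also holds the fluorophenyl ring and the methylene carbon C3. From C3 the chain runs to C6, which bears a methyl group, and on to the terminal methylene carbon C9. On the right, N2 is bonded to the acetyl carbon, to S5 and to C9, and S5 keeps its aryl ring. The allyl unit is attached through C3 on the left and through C9 on the right. C6-C3 rises to a double bond, and C9-C6 and N2-S5 each drop to a single bond.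

Anyone planning around this step wants to know how high the pass between these two structures is. The saddle point and the minima on both sides were optimised at B3LYP-D3(BJ)/def2-SVP in the gas phase, and each of the other levels here is a single-point energy on those structures. How far does the barrier differ from one level to another? And what does the whole step come to at each level?

What follows is electronic energy at B3LYP-D3(BJ)/def2-SVP in the gas phase, with each barrier counted from the reactant at its lowest located minimum, wherever nothing else is named. Start with the shifts, one level at a time. Going from B3LYP-D3(BJ)/def2-SVP to B3LYP/6-31G(d)//B3LYP-D3(BJ)/def2-SVP, in electronic energy in the gas phase, raises the barrier, counted from the reactant at its lowest located minimum, by 1.7 kcal/mol. Next, going from B3LYP-D3(BJ)/def2-SVP to PBE0-D3(BJ)/def2-SVP//B3LYP-D3(BJ)/def2-SVP, in electronic energy in the gas phase, raises the barrier, counted from the reactant at its lowest located minimum, by 3.6 kcal/mol. Moving on to the third level, going from B3LYP-D3(BJ)/def2-SVP to ωB97X-D/6-311+G(d,p)//B3LYP-D3(BJ)/def2-SVP, in electronic energy in the gas phase, raises the barrier, counted from the reactant at its lowest located minimum, by 6.9 kcal/mol. For the fourth and final one, going from B3LYP-D3(BJ)/def2-SVP to ωB97M-V/def2-TZVP//B3LYP-D3(BJ)/def2-SVP, in electronic energy in the gas phase, raises the barrier, counted from the reactant at its lowest located minimum, by 10.0 kcal/mol.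

Now the barriers themselves, in the same order, beginning with the level that produced the structures. That level returns a barrier that comes to 13.1 kcal/mol above the reactant at its lowest located minimum, in electronic energy at B3LYP-D3(BJ)/def2-SVP in the gas phase. Next stands a barrier that comes to 14.8 kcal/mol above the reactant at its lowest located minimum, in electronic energy at B3LYP/6-31G(d)//B3LYP-D3(BJ)/def2-SVP in the gas phase. After that comes a barrier that comes to 16.7 kcal/mol above the reactant at its lowest located minimum, in electronic energy at PBE0-D3(BJ)/def2-SVP//B3LYP-D3(BJ)/def2-SVP in the gas phase. Then there is a barrier that comes to 20.0 kcal/mol above the reactant at its lowest located minimum, in electronic energy at ωB97X-D/6-311+G(d,p)//B3LYP-D3(BJ)/def2-SVP in the gas phase. The last of the five is a barrier that comes to 23.1 kcal/mol above the reactant at its lowest located minimum, in electronic energy at ωB97M-V/def2-TZVP//B3LYP-D3(BJ)/def2-SVP in the gas phase.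

Now the whole step, from the sulfur compound on the left to the nitrogen-allyl compound on the right, again in that order. The level that produced the structures returns a -29.7 kcal/mol reaction energy between the reactant and the product, each at its lowest located minimum, in electronic energy at B3LYP-D3(BJ)/def2-SVP in the gas phase. Next stands a -28.5 kcal/mol reaction energy between the reactant and the product, each at its lowest located minimum, in electronic energy at B3LYP/6-31G(d)//B3LYP-D3(BJ)/def2-SVP in the gas phase. After that comes a -30.0 kcal/mol reaction energy between the reactant and the product, each at its lowest located minimum, in electronic energy at PBE0-D3(BJ)/def2-SVP//B3LYP-D3(BJ)/def2-SVP in the gas phase. Then there is a -28.2 kcal/mol reaction energy between the reactant and the product, each at its lowest located minimum, in electronic energy at ωB97X-D/6-311+G(d,p)//B3LYP-D3(BJ)/def2-SVP in the gas phase. The last of the five is a -23.9 kcal/mol reaction energy between the reactant and the product, each at its lowest located minimum, in electronic energy at ωB97M-V/def2-TZVP//B3LYP-D3(BJ)/def2-SVP in the gas phase.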